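`C=C[C:3](=O)[CH2:4][CH:7](C)C`

Question: what does replacing one methyl group on C7 by an amino group do to the barrier for the splitting of the ketone into an aldehyde and an alkene, and what differs at the two transition states?

Read the structures as drawn. In the methyl member, `C=C[C:3](=O)[CH2:4][CH:7](C)C`, C7 bears two methyl groups, H7 and the methylene carbon C4, and C4 is joined to the carbonyl carbon C3, which also bears a vinyl group. In the amino member, `C=C[C:3](=O)[CH2:4][CH:7](C)N`, one of the methyl groups on C7 is an amino group, and nothing else is changed. The step is `C=C[C:3](=O)[CH2:4][CH:7](C)C>>C[C:7](C)=[CH2:4].C=C[CH:3]=O`. C3-H7 forms, C7-H7 and C4-C3 break, and C7-C4 rises to a double bond. The reacting atoms form a ring of four atoms at the transition state. The varied group thus sits directly on an atom that gives up a bond.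

From the structures, the forecaster reasoned that H7 would travel to C3 with hydride-like character and that C7 would take on positive character. It reasoned that a methyl group would steady such a carbon only weakly, while the lone pair of the amino nitrogen should feed into C7 directly. The forecaster also thought that the nitrogen would weaken C7-H7 in the reactant and that it would conjugate with the developing double bond. The forecaster therefore expected the amino member to have the lower barrier.

A word on conventions: unless something else is named, an energy here is an electronic energy at ωB97M-V/def2-TZVP on geometries from B3LYP-D3(BJ)/def2-SVP in the gas phase, and a barrier is counted from the minimum at the reactant end of the path. On the order of the two barriers, the blind forecast that the amino member would have the lower barrier holds: the barrier in electronic energy above the minimum at the reactant end of the path at ωB97M-V/def2-TZVP//B3LYP-D3(BJ)/def2-SVP in the gas phase for the methyl member, 75.1 kcal/mol, is higher than that for the amino member, 60.2 kcal/mol. Between the members, the barrier in electronic energy above the minimum at the reactant end of the path at ωB97M-V/def2-TZVP//B3LYP-D3(BJ)/def2-SVP in the gas phase of the amino member lies 14.9 kcal/mol below that of the methyl member. As for the size of that gap, the blind forecast of 10.0 kcal/mol for the gap by which the amino member would lie below the other, both barriers taken in electronic energy above the minimum at the reactant end of the path at ωB97M-V/def2-TZVP//B3LYP-D3(BJ)/def2-SVP in the gas phase, came out 4.9 kcal/mol too small.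

Now the transition states, where bond orders are Wiberg bond orders in the IAO basis and charges are IAO charges, at B3LYP-D3(BJ)/def2-SVP. The group stands on C7. The bond to ask about next is C7-H7. In the calculation, C7-H7 is further along than C4-C3 at the transition state of the methyl member, and at the transition state of the amino member, C4-C3 is less advanced than C7-H7. For the bond that H7 makes, C3-H7 is further along than C4-C3 at the transition state of the methyl member, and C3-H7 is further along than C4-C3 at the transition state of the amino member. Over the three bonds, the mean share of their change in bond order that the three forming and breaking bonds have made at the transition state of the amino member, 52%, is smaller than that at the transition state of the methyl member, 60%. The optimised saddle points are placed as follows: the transition state of the methyl member is late, and the transition state of the amino member is central. As to how evenly the bonds change, the synchronicity at the transition state of the methyl member, 0.76, is larger than that at the transition state of the amino member, 0.64. At the end of the step, the reaction energy in electronic energy between the minima at the two ends of the path at ωB97M-V/def2-TZVP//B3LYP-D3(BJ)/def2-SVP in the gas phase for the amino member, 17.6 kcal/mol, is lower than that for the methyl member, 24.2 kcal/mol.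

The charges remain. On the substituted carbon, the charge on C7 at the transition state of the amino member, 0.24 e, is more positive than that at the transition state of the methyl member, 0.17 e. Elsewhere in the ring, the two members are about the same in the charge on C4 and the charge on C3, all at the transition state. For the migrating hydrogen, the charge on H7 at the transition state of the methyl member, 0.06 e, is more positive than that at the transition state of the amino member, 0.01 e. Which charge on H7 goes with which barrier?

In this pair the lower barrier in electronic energy above the minimum at the reactant end of the path at ωB97M-V/def2-TZVP//B3LYP-D3(BJ)/def2-SVP in the gas phase goes with the less positive charge on H7 at the transition state.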